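`CC[S:7]([CH2:6][CH3:5])=[N:2]S(=O)(=O)c1ccccc1Cl`

Start at S7 and read what it carries: two ethyl groups and a double bond to N2. Next door, N2 carries a sulfonyl group, and that group sits on a benzene ring with a chlorine on the neighbouring ring carbon. Only one of the two ethyl groups is labelled: its methylene carbon C6 stands on S7, and its methyl carbon C5 bears H5 along with two further hydrogens. Here is the step as drawn: `CC[S:7]([CH2:6][CH3:5])=[N:2]S(=O)(=O)c1ccccc1Cl>>[CH2:5]=[CH2:6].CC[S:7][NH:2]S(=O)(=O)c1ccccc1Cl`. The step drawn here, read from left to right, is a syn elimination of a sulfilimine over five centres, the nitrogen taking the beta hydrogen, giving an alkene and a sulfenamide.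

Which hydrogen is taken, then? It is H5 on C5, the carbon one removed from the sulfur. And which bonds change? Two bonds break, H5-C5 and C6-S7, and one bond forms, H5-N2. C5-C6, a single bond in the reactant, rises to a double bond. The bond between sulfur and nitrogen is drawn double on the left and single on the right. What stands on the right? There you have ethene, `[CH2:5]=[CH2:6]`, with C5 and C6 now bearing only hydrogens besides each other, and the sulfenamide `CC[S:7][NH:2]S(=O)(=O)c1ccccc1Cl`, where N2 bears the former H5 and S7 bears a single ethyl group.

In this class one molecule passes through the saddle point; its barriers here are measured from the reactant at its lowest located minimum, at B3LYP-D3(BJ)/def2-SVP, gas phase, on that level's own geometries and harmonic frequencies. No vibration is ever at rest; what all of them keep at absolute zero is the zero-point energy, and its change enters the barrier. The electronic barrier of this step, 23.1 kcal/mol, becomes 19.5 kcal/mol with zero-point energy: the correction amounts to -3.6 kcal/mol. The median of the corrections over 95 counted steps of this class is -3.7 kcal/mol; between -3.9 kcal/mol and -3.5 kcal/mol lie four of five; the step told here lies inside that range. The class's lesson for a further step: electronic barrier less 3.7 kcal/mol for the barrier with zero-point energy; a margin of 0.2 kcal/mol covered at least four in five counted steps. Here: 23.1 kcal/mol less 3.7 kcal/mol leaves 19.4 kcal/mol, against 19.5 kcal/mol computed: 0.1 kcal/mol apart, inside the margin. With the geometries unchanged, a better level, ωB97M-V/def2-TZVP, gives this step an electronic barrier of 34.6 kcal/mol.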